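Here is the step, `CC(C)C[C:4](=[O:5])[SiH3:6]>>CC(C)C[C:4][O:5][SiH3:6]`: which bonds change in it, and what should I allow for in its barrier when I compare two kinds of calculation?

Si6-O5 has to be made, Si6-C4 has to be broken, and C4-O5 drops to a single bond. As drawn, from left to right, this step is a 1,2-shift of silicon from carbon to oxygen in an acylsilane.

Let us read the reactant atom by atom. C4 is the carbonyl carbon. It carries three neighbours: O5 through a double bond, Si6 through a single bond, and a methylene carbon through a single bond. That methylene carbon is joined to a carbon bearing one hydrogen and two methyl groups, and the whole chain is an isobutyl group. O5 has C4 as its one neighbour. Si6 bears three hydrogens, and C4 is its one neighbour among the heavy atoms. Neither molecule contains a ring, and neither is drawn with a formal charge.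

No atom is gained or lost between the two sides. The silyl group keeps its three hydrogens and changes its point of attachment, and the isobutyl group stays on C4 as it is. The three labelled atoms are the only ones whose bonds change.

In the product the new bond is Si6-O5, so O5 now bears two single bonds, one to C4 and one to Si6. C4 now bears two bonds, one to O5 and one to the methylene carbon, and no hydrogen: it is a carbene carbon, drawn without charge.

Both barriers are electronic energies in the gas phase, counted from the reactant at its lowest located minimum, on geometries from B3LYP-D3(BJ)/def2-SVP. 37.2 kcal/mol at B3LYP-D3(BJ)/def2-SVP, 33.2 kcal/mol at B3LYP-D3(BJ)/def2-TZVP: this step's barrier moves by -4.0 kcal/mol between the two. The 77 steps of its class computed alike show -3.6 kcal/mol in the median for that change, eight of ten between -4.1 kcal/mol and -3.2 kcal/mol: this step lies inside that span. For a next step of this class computed alike: add the class's median to the barrier at B3LYP-D3(BJ)/def2-SVP and allow for 0.5 kcal/mol: in eight of ten or more of these steps the sum lay that near the barrier at B3LYP-D3(BJ)/def2-TZVP. For this step the sum is 33.6 kcal/mol and the barrier at B3LYP-D3(BJ)/def2-TZVP 33.2 kcal/mol: 0.4 kcal/mol apart, within the allowance; with nothing added the two barriers lie 4.0 kcal/mol apart; this step is itself among the 77 steps counted.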